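What can be read off the drawing alone? In the reactant `N/C(O)=[C:1](\N)[C:2]#[CH:9]`, C1 carries an amino group and is joined by a double bond to a carbon that bears a hydroxyl group and a second amino group. C1 is also bonded to C2, one end of a terminal alkyne, and the other end is C9, which holds the hydrogen. In the product `[H]/[O+]=C(\N)[C@:1]1(N)[CH:9]=[C-:2]1`, the new bond C1-C9 forms, so C1, C2 and C9 make a ring of three atoms. As drawn, C2-C9 then drops to a double bond, the C-O bond rises to a double bond, C2 bears a negative formal charge, the oxygen keeps its hydrogen and bears a positive one, and C1 has four single bonds.

What would one guess from this alone? The forecaster reasoned that closing a small unsaturated ring should be costly. It reasoned that a negative charge on a carbon of that ring would be an unfavourable arrangement, and that separating charges with nothing around to soften them should cost energy. The forecaster thought that only the amino group next to the charged oxygen would help. From so unfavourable a product the forecaster inferred that the transition state should look like it, with the ring all but closed. The forecaster argued that only one bond forms and no second event such as a proton shift would be hidden in the path, so that the path should run in a single sweep.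

Before any number can be weighed, two conventions have to be known. On energies: unless something else is named, an energy here is an electronic energy at B3LYP-D3(BJ)/def2-SVP in the gas phase, and a barrier is counted from the minimum at the reactant end of the path. On the bonds: bond orders are Wiberg bond orders in the IAO basis.

Where do C1 and C9 stand at the start of the stretch, and what has been paid there? The calculation gives this answer: 6% into the stretch of the path in which the bonds change, the electronic energy at B3LYP-D3(BJ)/def2-SVP in the gas phase stands at 48.2 kcal/mol above the minimum at the reactant end of the path; C1-C9 is 2.21 Å long (bond order 0.10).

How high is the top? The calculation gives a 54.8 kcal/mol barrier in electronic energy above the minimum at the reactant end of the path at B3LYP-D3(BJ)/def2-SVP in the gas phase. A second functional on the same geometries gives a 52.3 kcal/mol barrier in electronic energy above the minimum at the reactant end of the path at ωB97M-V/def2-TZVP//B3LYP-D3(BJ)/def2-SVP in the gas phase. On the height, the blind forecast of 65.0 kcal/mol for the barrier in electronic energy above the minimum at the reactant end of the path at B3LYP-D3(BJ)/def2-SVP in the gas phase came out 10.2 kcal/mol too high.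

Where along the bond changes does that top sit? By the calculation, the transition state comes at 36% of the stretch of the path in which the bonds change. On its position, the blind forecast that the transition state would be late does not hold: judged by how far the bond changes have come, the transition state is early.

What does the ring look like beyond the top, toward the product end? The distance between C1 and C9 and the energy are the things to check, and the calculation finds that 77% into the stretch of the path in which the bonds change, the electronic energy at B3LYP-D3(BJ)/def2-SVP in the gas phase stands at 46.3 kcal/mol above the minimum at the reactant end of the path; C1-C9 is 1.61 Å long (bond order 0.72).

Is there any second event on the way? On the shape of the path, the blind forecast that the path would run in one stage holds: the path has a single stage.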